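`C[C:7]1=[C:9](c2cccc(F)c2)[CH2:2][S:1](=O)(=O)[CH2:5]1>>C[C:7]([C:9](c1cccc(F)c1)=[CH2:2])=[CH2:5].O=[S:1]=O`

`C[C:7]1=[C:9](F)[CH2:2][S:1](=O)(=O)[CH2:5]1>>C[C:7]([C:9](F)=[CH2:2])=[CH2:5].O=[S:1]=O`

The two reactions shown share their class: either one, taken from left to right as drawn, is a cheletropic loss of sulfur dioxide from a 3-sulfolene to a diene.

One group separates the two reactions: the 3-fluorophenyl member carries a 3-fluorophenyl ring on C9, and the fluoro member carries a fluorine atom on that same carbon. The left-hand side of each reaction holds one molecule, a five-membered ring made up of S1, C2, C9, C7 and C5, with two oxygen atoms on S1, a methyl group on C7 and a double bond between C7 and C9. The right-hand side holds two molecules: sulfur dioxide, which contains S1, and an open-chain diene whose four-carbon backbone runs C2, C9, C7, C5. For both members, C2-S1 and C5-S1 are lost. C2-C9 and C7-C5 each rise to a double bond, and C9-C7 drops to a single bond. The changed group stands on C9 on both sides, and C9 is itself an atom whose bonds change, as an end of C2-C9 and of C9-C7. On the left-hand side, C9 is next to C2, which is bonded to S1. In the fluoro member, the fluorine atom is attached directly to C9. In the 3-fluorophenyl member, a ring carbon is attached to C9, and the fluorine atom lies further off, meta to that ring carbon.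

The four reaction energies are electronic energies, computed for the gas phase; reactants and products keep the structures optimised at B3LYP-D3(BJ)/def2-SVP, at whichever level their energy is computed; lower means more negative or less positive, and a lower member is named only where the two differ by more than 1.0 kcal/mol; for both members the reaction energy is taken between the separate, relaxed molecules of the two sides, right-hand side less left-hand side.

For the reaction energy at B3LYP/def2-SVP the calculation returns 3.8 kcal/mol for the 3-fluorophenyl member and -1.2 kcal/mol for the fluoro member: the fluoro member is lower in reaction energy by 5.0 kcal/mol.

At B3LYP-D3(BJ)/def2-SVP the 3-fluorophenyl member shows a reaction energy of 10.3 kcal/mol, the fluoro member one of 5.1 kcal/mol: the fluoro member is lower in reaction energy by 5.2 kcal/mol.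

Run the fluoro member's reaction forwards and the 3-fluorophenyl member's backwards, on paper: the energy of that exchange is the fluoro member's reaction energy less the 3-fluorophenyl member's.

As the level changes, the 3-fluorophenyl member's reaction energy shifts by +6.5 kcal/mol, the fluoro member's by +6.3 kcal/mol; that takes the difference from -5.0 kcal/mol to -5.2 kcal/mol: a change of 0.2 kcal/mol.

For this class the count runs over 438 pairs, which draw on 294 reactions: a reaction energy shifts by 7.8 kcal/mol in the median, a difference by 0.4 kcal/mol (sizes only); eight in ten differences change by 1.1 kcal/mol at most; for the 334 pairs that can be ranked at B3LYP/def2-SVP, the ranking at B3LYP-D3(BJ)/def2-SVP is the same in 312, reversed in none and too close to call in 22; this pair is one of the pairs counted for the class.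

For a pair of the class that was not counted, take the difference as it stands at B3LYP/def2-SVP and use that value at B3LYP-D3(BJ)/def2-SVP: eight pairs out of ten stay within 1.1 kcal/mol; the ranking is kept in 312 of 334 ranked pairs; for a single reaction energy the median shift is 7.8 kcal/mol: at least twice a difference's 0.4 kcal/mol; agreement between the two settings is counted; the accuracy of either level is a separate matter.

For this pair the rule is off by 0.2 kcal/mol, a miss within the 1.1 kcal/mol that covers eight pairs in ten; the fluoro member stays the lower member, at B3LYP/def2-SVP and at B3LYP-D3(BJ)/def2-SVP.

How often such an estimate holds was counted on some computed cases of the class; for further cases it may hold less often.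

B3LYP-D3(BJ)/def2-SVP puts the reaction energies too low: on the same geometries ωB97M-V/def2-TZVP gives +19.4 kcal/mol for the 3-fluorophenyl member and +15.1 kcal/mol for the fluoro member.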